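On seeing `C/[CH:8]=[CH:1]\[N:5](O)[CH:2]=O` beside `C[CH:8]([CH:2]=O)/[CH:1]=[N:5]\O`, the forecaster thought of a shift of the formyl group along a chain of three atoms. The drawn structures show what has to happen. The formyl carbon C2 is bonded to N5 in the reactant and to C8 in the product. N5-C2 breaks and C2-C8 forms. Between N5 and C8 stands the single atom C1, so the reacting atoms C2, N5, C1 and C8 make a ring of four atoms at the transition state. In the drawing, C1-C8 drops to a single bond. N5-C1 rises to a double bond. N5 carries the hydroxyl group throughout, and C8 carries the methyl group.

The forecaster reasoned that a shift through a ring of four atoms should be costly compared with rearrangements through rings of six. It thought that the substituents would take something off that cost. In the forecaster's view the hydroxyl group would let the nitrogen release the acyl carbon readily, and the developing oxime double bond should be stabilised. The forecaster pictured C2 as the electrophilic partner and C8 as the nucleophilic end of the enamine, so that some polar assistance was expected. The methyl group was thought to add some electron density at C8. The forecaster concluded that the barrier would be set by the cost of the four-membered ring less this polar help. For the geometry, the forecaster assumed that both partial bonds would be long and alike. It reasoned that the breaking bond to nitrogen would be the weaker one, and that the forming bond between two carbons should be the longer of the pair. The forecaster judged that making and breaking would be balanced, so that the transition state should be central.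

The geometry of the saddle point comes first. In the optimised reactant the bond to be broken appears as N5-C2 at 1.38 Å at the reactant end of the path. The saddle point then has N5-C2 at 2.06 Å at the transition state. For this breaking bond, the forecast of 1.95 Å for N5-C2 came out 0.11 Å too short, which counts as a hit. The partner distance in the four-atom ring is found as C2-C8 at 2.26 Å, on its way to C2-C8 at 1.54 Å at the product end of the path. The blind forecast of 2.10 Å for C2-C8 at the transition state came out 0.16 Å too short. The vibration that carries the molecule across the saddle point has a single imaginary frequency of 379i cm-1; within it, C2-C8 makes up 50% of the stretching of the two forming and breaking bonds in the imaginary mode.

The next question is what the climb to this structure costs. For the energies, what follows is electronic energy at M06-2X/def2-TZVP on geometries from B3LYP-D3(BJ)/def2-SVP in the gas phase wherever nothing else is named, with each barrier counted from the minimum at the reactant end of the path. The calculation gives a barrier in electronic energy above the minimum at the reactant end of the path at M06-2X/def2-TZVP//B3LYP-D3(BJ)/def2-SVP in the gas phase that comes to 61.5 kcal/mol. On the height of the climb, the blind forecast of 40.0 kcal/mol for the barrier in electronic energy above the minimum at the reactant end of the path at M06-2X/def2-TZVP//B3LYP-D3(BJ)/def2-SVP in the gas phase came out 21.5 kcal/mol too low. Across the whole step the result is a reaction energy of 1.5 kcal/mol in electronic energy between the minima at the two ends of the path at M06-2X/def2-TZVP//B3LYP-D3(BJ)/def2-SVP in the gas phase.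

What remains is how far each bond has come at the saddle point. Here charges are IAO charges and bond orders are Wiberg bond orders in the IAO basis, at B3LYP-D3(BJ)/def2-SVP. The computed structure shows an N5-C2 bond order of 0.31 at the transition state and a C2-C8 bond order of 0.26. The two bonds of the chain that only change their order stand at an N5-C1 bond order of 1.20 and a C1-C8 bond order of 1.30. In terms of progress, N5-C2 stands at 74% of its change in bond order, and C2-C8 stands at 24% of its change in bond order. By this measure breaking runs well ahead of making, whereas the forecaster had expected the two to be balanced. The path runs in one stage. Over both bonds, the two forming and breaking bonds have made 49% of their change in bond order on average at the transition state. Regarding the place of the saddle point on the path, the blind forecast that the transition state would be central holds: the transition state is central.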